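`CC(C)[C:9]([CH2:3][O:4][CH:1]=[CH2:6])=[CH2:7]`

The bond C6-C7 forms and the bond O4-C3 breaks in the same step. In that step C1-O4 rises to a double bond and C3-C9 rises to a double bond, and C6-C1 drops to a single bond and C9-C7 drops to a single bond. The whole change is `CC(C)[C:9]([CH2:3][O:4][CH:1]=[CH2:6])=[CH2:7]>>CC(C)[C:9](=[CH2:3])[CH2:7][CH2:6][CH:1]=[O:4]`. The reactant `[CH2:6]=[CH:1][O:4][CH2:3][C:9](=[CH2:7])C(C)C` is an open-chain ether with two carbon-carbon double bonds and no ring. Its oxygen, O4, links two carbon groups. On one side stands a vinyl group, made up of the methine carbon C1, bonded to O4, and the terminal methylene carbon C6. On the other side stands the methylene carbon C3, which is bonded to C9. C9 has three carbon neighbours: C3, the terminal methylene carbon C7, joined to it by a double bond, and the isopropyl group. Read along the backbone, six atoms lie in an open chain, in the order C6, C1, O4, C3, C9, C7. Both ends of this chain are methylene carbons. At the transition state these six atoms form a ring, and that ring is a boat. The isopropyl group is the one substituent on the chain: it sits on C9, the middle carbon of the three-carbon unit C3, C9, C7. Apart from the bonds of the chain, C1, C3, C6 and C7 bear hydrogen atoms alone. The product `[CH2:3]=[C:9]([CH2:7][CH2:6][CH:1]=[O:4])C(C)C` is an open-chain aldehyde that also carries a terminal alkene. Its chain runs from the aldehyde carbon C1 through the methylene carbons C6 and C7 to C9. O4 is now the aldehyde oxygen, bonded to C1 alone. C3 is now the terminal methylene carbon of the alkene, on C9. The isopropyl group stays on C9, so it ends up on the inner carbon of that alkene, and C7 and C6 separate that carbon from the aldehyde carbon. A card of this reaction's class is counted over 54 reactions that we have computed ourselves, each with a path that joins its two ends; each is, as drawn, a Claisen-type [3,3]-sigmatropic rearrangement of an allyl vinyl or allyl aryl ether, sulfide or amine; all of them are computed here along the path that passes through a boat-shaped saddle point, and start from a 5-substituted allyl vinyl ether. The level is ωB97M-V/def2-TZVP//B3LYP-D3(BJ)/def2-SVP in the gas phase, the energies are electronic, and a barrier counts from the minimum at the reactant end of the path. The card's barriers have a median of 35.9 kcal/mol; eight of ten lie between 33.5 kcal/mol and 37.6 kcal/mol. With each member left out in turn, the median of the others misses its barrier by 1.3 kcal/mol on the mean and comes within two kcal/mol for 83% of them. This reaction's own estimate, made without it, is 35.8 kcal/mol. Calculated, the barrier is 37.8 kcal/mol. That lies over the upper end of the span of the card's middle eight tenths. The estimate missed by 2.0 kcal/mol, too low; that is larger than the card's mean error of 1.3 kcal/mol. At the saddle point, C6-C7: between 2.31 Å and 2.43 Å in eight of ten of the card's reactions, 2.38 Å by the card's estimate, 2.43 Å in the calculation; O4-C3: between 1.87 Å and 1.97 Å in eight of ten of the card's reactions, 1.94 Å by the card's estimate, 1.96 Å in the calculation. By how far its bonds have changed, this is a central transition state.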